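Groups first, read straight off the drawing of the step `C=[C:3]1[O:6][C:5](=O)[C@:4]1(C)c1ccccn1>>C=[C:3]=[O:6].C[C:4](c1ccccn1)=[C:5]=O`: C4 carries a methyl group and a pyridine ring, joined through the ring carbon next to the pyridine nitrogen; C3 carries a methylene end by a double bond; C5 carries a carbonyl oxygen; O6 carries nothing beyond its two ring neighbours. The step drawn here, read from left to right, is a [2+2] cycloreversion of a 4-alkylidene beta-lactone to two ketenes.

The reactant is one molecule with one ring of four atoms, running C3, O6, C5, C4 and closed by the bond from C4 back to C3. O6 and C5 make up the ester link of the lactone, with the carbonyl oxygen outside the ring on C5. C3 is the alkylidene carbon, bonded to O6, to C4 and to the methylene end. C4 is the quaternary carbon of the ring and the one stereocentre as drawn, with four different neighbours: C3, C5, the methyl carbon and the pyridine carbon.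

Now the bonds, read off the two sides. All four ring bonds change. C4-C3 breaks. C5-O6 breaks. Those two cuts leave two fragments of two ring atoms each: C3 stays with O6, and C4 stays with C5. C4-C5 rises to a double bond, and O6-C3 rises to a double bond. The methylene end, the carbonyl oxygen, the methyl group and the pyridine ring all stay on their carbons, and none of their bonds changes in this step.

One product, `C=[C:3]=[O:6]`, has C3 doubly bonded to the methylene end and to O6, which is now a terminal oxygen. The other, `C[C:4](=[C:5]=O)c1ccccn1`, has C5 doubly bonded to C4 and to its carbonyl oxygen, and C4 there has three neighbours: C5, the methyl carbon and the pyridine carbon, so the stereocentre of the reactant is gone.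

Counted from the reactant at its lowest located minimum; in this class one molecule passes through the saddle point; all at B3LYP-D3(BJ)/def2-SVP, geometries and harmonic frequencies too, as an ideal gas at 298.15 K and 1 atm. Added here are the changes in zero-point energy and thermal enthalpy and the entropy term, which is minus the temperature times the change in entropy. The barrier goes from 48.2 kcal/mol in electronic energy to 44.7 kcal/mol in free energy: by -3.5 kcal/mol. One molecule keeps its translation and nearly all its rotation: the entropy term alone comes to -0.9 kcal/mol. In the 55 reactions counted for this class the median correction is -3.2 kcal/mol, four in five from -3.7 kcal/mol to -2.8 kcal/mol; here it lies inside that range. Taking 3.2 kcal/mol off the electronic barrier of each of these reactions gave the one in free energy to within 0.5 kcal/mol in at least four cases in five: the margin to keep. For this reaction the median correction gives 45.0 kcal/mol, the computed barrier 44.7 kcal/mol: a gap of 0.3 kcal/mol, inside the margin.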